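`C[C:4]#[N+:8][C-:10](c1c(F)c(F)c(F)c(F)c1F)[CH:9]=[C:6](C)[CH3:7]`

One position varies in this series: the group on C10. Five groups are tried there: pentafluorophenyl, 4-chlorophenyl, 4-cyanophenyl, 3,5-difluorophenyl and 4-bromophenyl.

What do the five members share? The pentafluorophenyl member shows the reaction as drawn: `C[C:4]#[N+:8][C-:10](c1c(F)c(F)c(F)c(F)c1F)[CH:9]=[C:6](C)[CH3:7]>>C/[CH:4]=[N:8]/[C:10](c1c(F)c(F)c(F)c(F)c1F)=[CH:9]\[C:6](C)=[CH2:7]`. Read along the chain of the reactant: C4, N8, C10, C9, C6, C7. C4 carries a methyl group and a triple bond to N8. N8 bears a positive formal charge and C10 a negative one. C9 is joined by a double bond to C6, and C6 carries two methyl groups, one of which is C7 with its hydrogen H7. In the drawn product the former H7 sits on C4. One bond breaks, H7-C7, and one forms, H7-C4. C7-C6 rises to a double bond, C9-C10 rises to a double bond, C4-N8 drops to a double bond, and C6-C9 drops to a single bond. The product carries no formal charges.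

What differs, and where does it sit? Each group is a benzene ring bonded directly to C10. C10 stands two bonds from C4 and three bonds from C7, and the ring itself touches neither carbon that exchanges H7. The 4-chlorophenyl member, `CC#[N+][C-](C=C(C)C)c1ccc(Cl)cc1`, the 4-bromophenyl member and the 4-cyanophenyl member form one group: each has a single substituent on the ring carbon opposite the point of attachment. The 3,5-difluorophenyl member, `CC#[N+][C-](C=C(C)C)c1cc(F)cc(F)c1`, has two fluorine atoms, each two ring bonds from the point of attachment. The pentafluorophenyl member has fluorine on all five remaining ring carbons, including the two next to the point of attachment.

How high is the barrier to moving H7 across the chain? What follows is electronic energy at ωB97M-V/def2-TZVP on geometries from B3LYP-D3(BJ)/def2-SVP in the gas phase, with each barrier counted from the reactant at its lowest located minimum, wherever nothing else is named. In rising order of the barrier in electronic energy above the reactant at its lowest located minimum at ωB97M-V/def2-TZVP//B3LYP-D3(BJ)/def2-SVP in the gas phase: the 4-bromophenyl member, 14.2 kcal/mol, and the 4-chlorophenyl member, 14.2 kcal/mol, and the 4-cyanophenyl member, 14.3 kcal/mol, and the 3,5-difluorophenyl member, 14.4 kcal/mol, and the pentafluorophenyl member, 15.2 kcal/mol, about the same. The spread across the five comes to a range of 1.0 kcal/mol between the lowest and the highest value of the barrier in electronic energy above the reactant at its lowest located minimum at ωB97M-V/def2-TZVP//B3LYP-D3(BJ)/def2-SVP in the gas phase in the series.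

Does the reaction energy change from member to member along with the barrier? In rising order of the reaction energy in electronic energy between the reactant and the product, each at its lowest located minimum at ωB97M-V/def2-TZVP//B3LYP-D3(BJ)/def2-SVP in the gas phase: the pentafluorophenyl member, -24.5 kcal/mol; the 4-bromophenyl member, -23.0 kcal/mol, and the 4-chlorophenyl member, -23.0 kcal/mol, and the 3,5-difluorophenyl member, -22.5 kcal/mol, and the 4-cyanophenyl member, -22.4 kcal/mol, about the same.

Where does H7 stand at the saddle point? The optimised structures place it between C7 and C4, with H7-C4 at 1.41 Å and H7-C7 at 1.32 Å at the transition state of the pentafluorophenyl member, against H7-C4 at 1.42 Å and H7-C7 at 1.31 Å at the transition state of the 4-cyanophenyl member. The three remaining members have H7-C4 at 1.43 Å and H7-C7 at 1.31 Å at the transition state of the 3,5-difluorophenyl member, H7-C4 at 1.43 Å and H7-C7 at 1.31 Å at the transition state of the 4-chlorophenyl member and H7-C4 at 1.43 Å and H7-C7 at 1.31 Å at the transition state of the 4-bromophenyl member.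

How far have the two bonds come by that point? By bond order is meant the Wiberg bond order in the IAO basis, at B3LYP-D3(BJ)/def2-SVP. On average the two forming and breaking bonds stand at 45% of their change in bond order at the transition state of the pentafluorophenyl member, while on average the two forming and breaking bonds stand at 43% of their change in bond order at the transition state of the 3,5-difluorophenyl member. For the remaining three, on average the two forming and breaking bonds stand at 43% of their change in bond order at the transition state of the 4-chlorophenyl member, on average the two forming and breaking bonds stand at 43% of their change in bond order at the transition state of the 4-bromophenyl member and on average the two forming and breaking bonds stand at 43% of their change in bond order at the transition state of the 4-cyanophenyl member.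

Does one of the two bonds run ahead of the other, given the unequal lengths? At the transition state of the pentafluorophenyl member, H7-C7 and H7-C4 are about equally far along, and that structure has a synchronicity of 0.99 at the transition state of the pentafluorophenyl member. The group with a single substituent on the ring offers a second case: at the transition state of the 4-cyanophenyl member, H7-C7 and H7-C4 are about equally far along, with a synchronicity of 0.99 at the transition state of the 4-cyanophenyl member.

Where on the path does the saddle point lie for the series as a whole? The transition state is central in all five members.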